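In the step `C[C:3]#[N+:5][O-:9].CO[C:2]1=[CH:6]CCCC1=O>>CO[C@@:2]12C(=O)CCC[C@@H:6]1[O:9][N:5]=[C:3]2C`, which bonds change, and what barrier does the calculation assign to it, placed among the steps of its class?

As drawn, from left to right, this step is a 1,3-dipolar cycloaddition of a nitrile oxide to an alkene.

C3-C2 and O9-C6 have to be made, and these are the two bonds that form. In the same step, C3-N5 drops to a double bond and C2-C6 drops to a single bond.

One reactant, `C[C:3]#[N+:5][O-:9]`, is the nitrile oxide. Its reacting atoms are the chain C3, N5 and O9, drawn with a triple bond between C3 and N5 and a single bond between N5 and O9. N5 carries a formal positive charge and O9 a formal negative charge. C3 bears a methyl group.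

The other reactant, `CO[C:2]1=[CH:6]CCCC1=O`, is the alkene, a cyclohexenone whose ring double bond joins C2 and C6. C2 bears a methoxy group and is also bonded to the ketone carbon of the ring. C6 bears one hydrogen and is bonded to a ring methylene group. As drawn, the carbon end of the nitrile oxide, C3, goes to the methoxy-bearing C2, and the oxygen end, O9, goes to C6. At the saddle point, the reacting atoms C3, N5, O9, C6 and C2 form a ring of five atoms.

The product, `CO[C@@:2]12C(=O)CCC[C@@H:6]1[O:9][N:5]=[C:3]2C`, has a new five-membered ring of C2, C3, N5, O9 and C6, fused to the six-membered carbocycle and free of formal charges. C3 keeps its methyl group and now bears a double bond to N5. C2 now bears C3 beside its methoxy group, and C6 now bears O9 beside its hydrogen.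

Electronic energies in the gas phase, barriers from the separated molecules; both levels on geometries from B3LYP-D3(BJ)/def2-SVP.

-3.4 kcal/mol: by so much this step's barrier moves from M06-2X/def2-TZVP, 15.9 kcal/mol, to ωB97M-V/def2-TZVP, 12.5 kcal/mol.

That move has a median of -3.1 kcal/mol in its class (1,453 steps computed alike) and runs from -3.7 kcal/mol to -2.2 kcal/mol in eight of ten: this step lies inside that span.

What to allow for on a next step of this class computed alike: 0.9 kcal/mol around the barrier at M06-2X/def2-TZVP with the class's median added, as in eight of ten or more of these steps.

Held against this step: the sum, 12.8 kcal/mol, lies 0.3 kcal/mol from the barrier at ωB97M-V/def2-TZVP, 12.5 kcal/mol: inside the allowance.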